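`N#C/[C:6](=[CH:1]/[CH:9]=[CH2:3])[CH:4]=[CH2:5]>>N#C[C:6]1=[CH:4][CH2:5][CH2:3][CH:9]=[CH:1]1`

`c1ccc(/[C:6](=[CH:1]/[CH:9]=[CH2:3])[CH:4]=[CH2:5])cc1>>c1ccc([C:6]2=[CH:4][CH2:5][CH2:3][CH:9]=[CH:1]2)cc1`

Read from left to right, both reactions drawn here are of one class: each is a 6 pi electrocyclic ring closure.

The one change between the two structures is the group on C6: a cyano group in the cyano member, a phenyl ring in the phenyl member. The rest of the two drawings is identical. Each molecule is an open chain of six carbons, running C3, C9, C1, C6, C4, C5, with double bonds between C3 and C9, between C1 and C6, and between C4 and C5. C3 and C5 are the two methylene ends. In both reactions one new bond forms: C3-C5 closes the chain into a six-membered ring. No bond breaks outright. C3-C9, C1-C6 and C4-C5 each drop to a single bond, while C9-C1 and C6-C4 each rise to a double bond. The group on C6 stands on neither end of the new bond, nor on an atom next to one, as C4 lies between C6 and C5. C6 itself carries two of the bonds that change, C1-C6 and C6-C4. Each product is a carbon ring with two double bonds and two neighbouring methylene groups, C3 and C5, and it keeps its cyano group or phenyl ring on C6.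

Two barriers that lie 1.0 kcal/mol or less apart count as too close to call; each structure is the one optimised at B3LYP-D3(BJ)/def2-SVP, whatever the level of its energy; either member's barrier starts from the reactant at its lowest located minimum; the numbers compared are electronic energies in the gas phase.

The barriers at B3LYP-D3(BJ)/def2-SVP are 28.0 kcal/mol for the cyano member and 26.8 kcal/mol for the phenyl member; the gap is 1.2 kcal/mol, and the lower barrier is the phenyl member's.

At ωB97M-V/def2-TZVP the calculation gives 30.1 kcal/mol for the cyano member and 29.3 kcal/mol for the phenyl member; with 0.8 kcal/mol between the two, the barriers are too close to call.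

With the change of level the cyano member's barrier moves by +2.1 kcal/mol and the phenyl member's by +2.5 kcal/mol: the gap (the phenyl member's barrier less the cyano member's) goes from -1.2 kcal/mol to -0.8 kcal/mol and so moves by 0.4 kcal/mol.

Across 108 counted pairs of 88 reactions in this class, the same change of level moves a barrier by 2.4 kcal/mol in the median and a pair's gap by 0.7 kcal/mol, sizes without sign; eight of ten gaps move by 1.4 kcal/mol or less; counted over the 74 pairs whose gap is called at B3LYP-D3(BJ)/def2-SVP: the same order at ωB97M-V/def2-TZVP in 47, the other order in none, too close to call in 27; the count takes in this pair too.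

When a further pair of the class is taken up, the gap at B3LYP-D3(BJ)/def2-SVP carries over to ωB97M-V/def2-TZVP as it is, within 1.4 kcal/mol in eight cases of ten; a single barrier is another matter: its median move, 2.4 kcal/mol, is at least twice the gap's, 0.7 kcal/mol; what is counted is what the change of level does to a pair's gap, not the error of either level.

With 0.4 kcal/mol, the move of this pair's gap lies within the allowance of 1.4 kcal/mol; the phenyl member has the lower barrier at B3LYP-D3(BJ)/def2-SVP; at ωB97M-V/def2-TZVP the two are too close to call.

How often such an estimate holds was counted on some computed cases of the class; for further cases it may hold less often.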